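`CO[B:7](OC)[CH2:6][C:5]#[CH:2].C[CH:4]=[O:1]`

Boron B7 in `[CH:2]#[C:5][CH2:6][B:7](OC)OC` carries two methoxy groups and the methylene carbon C6. C6 is bonded to the alkyne carbon C5, and C5 is triple-bonded to the terminal carbon C2, which bears a hydrogen. In `C[CH:4]=[O:1]` the carbonyl carbon C4 carries a methyl group and a hydrogen, and its double bond goes to the oxygen O1. The step is drawn as `CO[B:7](OC)[CH2:6][C:5]#[CH:2].C[CH:4]=[O:1]>>CO[B:7](OC)[O:1][C@@H:4](C)[CH:2]=[C:5]=[CH2:6]`. As drawn, from left to right, this step is a propargylboration of an aldehyde, in which the far end of the triple bond takes the carbonyl carbon over a ring of six. In the drawing, C2-C4 forms, B7-O1 forms and C6-B7 breaks. O1-C4 drops to a single bond, C2-C5 drops to a double bond and C5-C6 rises to a double bond, and the product `[CH2:6]=[C:5]=[CH:2][C@H:4](C)[O:1][B:7](OC)OC` has C5 as the central carbon of an allene, with boron bonded to O1 and to the two methoxy oxygens.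

The forecaster reasoned that the three bond changes were coupled through the ring, and it expected one pass over a single saddle point with no discrete intermediate. The forecaster argued that the two methoxy groups would donate lone-pair density into the empty boron orbital, and it expected this to dampen the Lewis acidity of B7 and raise the barrier. The methyl group on C4 was expected to lower the electrophilicity of the carbonyl carbon, which should nudge the barrier up further. The lone pair of O1 should engage boron at the outset, and that contact should polarise the carbonyl group. The forecaster concluded that B7-O1 would change before C2-C4. The forecaster reasoned that C2-C4 would be only partly made while B7-O1 was advanced, and it judged that the transition state would sit midway between the two ends.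

What follows is electronic energy at B3LYP-D3(BJ)/def2-SVP in the gas phase wherever nothing else is named, with each barrier counted from the complex of the two partners. By bond order is meant the Wiberg bond order in the IAO basis. Look at B7 and O1: at 24% of the stretch of the path in which the bonds change the electronic energy at B3LYP-D3(BJ)/def2-SVP in the gas phase is 8.0 kcal/mol above the complex of the two partners, with C2-C4 at 2.72 Å (bond order 0.05), B7-O1 at 1.88 Å (0.36), C6-B7 at 1.65 Å (0.84).

Where does the transition state lie? The transition state comes at 52% of the stretch of the path in which the bonds change. The blind forecast that the transition state would be central does not hold: the three forming and breaking bonds have made 38% of their change in bond order at the transition state, on average: by that measure (under 40% early, over 60% late) it is early; where it lies on the way, in per cent of the stretch, is another measure.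

How high is it? The saddle point presents a barrier of 15.4 kcal/mol in electronic energy above the complex of the two partners at ωB97M-V/def2-TZVP//B3LYP-D3(BJ)/def2-SVP in the gas phase. The path itself has a barrier of 12.1 kcal/mol in electronic energy above the complex of the two partners at B3LYP-D3(BJ)/def2-SVP in the gas phase. The blind forecast of 17.0 kcal/mol for the barrier in electronic energy above the complex of the two partners at B3LYP-D3(BJ)/def2-SVP in the gas phase lies 4.9 kcal/mol over the calculated value. As to the form of the profile, the blind forecast that the path would run in one stage holds: the path runs in one stage.

Do C6-B7 and B7-O1 change in step, or one after the other? Along the path C6-B7 lags behind B7-O1. B7-O1 is half changed at 42% of the stretch of the path in which the bonds change, and C6-B7 is half changed at 66% of that stretch. For B7-O1 against C2-C4, the blind forecast that B7-O1 would change before C2-C4 along the path has the numbers leaning in its favour: they put B7-O1 ahead, though not by enough on every measure for a firm call.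

Now look at C2-C4 and C6-B7: at 76% of the stretch of the path in which the bonds change the electronic energy at B3LYP-D3(BJ)/def2-SVP in the gas phase is 0.9 kcal/mol below the complex of the two partners, with C2-C4 at 1.79 Å (bond order 0.74), B7-O1 at 1.44 Å (0.93), C6-B7 at 1.99 Å (0.33). The point at 76% of that stretch is not the path's end: its energy stands 37.0 kcal/mol above the minimum at the product end of the path. The calculation gives a -37.9 kcal/mol reaction energy in electronic energy between the minima at the two ends of the path at B3LYP-D3(BJ)/def2-SVP in the gas phase.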